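The 1,3-dioxolan-2-yl member: `C[CH2:5][OH:1].FC(F)(F)[C:4](C1OCCO1)=[O:6]>>C[CH:5]=[O:1].FC(F)(F)[C@H:4](C1OCCO1)[OH:6]`. The cyclopropyl member: `C[CH2:5][OH:1].FC(F)(F)[C:4](C1CC1)=[O:6]>>C[CH:5]=[O:1].FC(F)(F)[C@H:4](C1CC1)[OH:6]`. Taken from left to right as drawn, the one reaction is an uncatalysed transfer of two hydrogens from an alcohol to a carbonyl group and so is the other.

One change separates the two structures: the group on C4. In the 1,3-dioxolan-2-yl member that group is a five-membered ring holding two oxygens; in the cyclopropyl member it is a three-membered ring of carbons. Left-hand side, both members: ethanol, carrying O1-H1 and H5-C5, plus a ketone whose carbonyl carbon C4 bears a trifluoromethyl group and the varied group. Right-hand side, both members: acetaldehyde and a secondary alcohol. New on the right: H5-C4 and H1-O6. Gone from the left: H5-C5 and O1-H1. C5-O1 rises to a double bond, giving the carbonyl group of acetaldehyde. C4-O6 drops to a single bond, and O6 is the hydroxyl oxygen of the alcohol. C4 is drawn as a stereocentre on the right, with the former H5, O6, the trifluoromethyl group and the varied group as its four substituents. Note for later: the varied group is bonded to C4 on each side, so it sits directly on an atom whose bonds change. It stands two bonds from O6 on both sides, and two bonds from H5 on the right. C5 and O1 lie in the other molecule on both sides.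

Either member's reaction energy is a difference between the separate, relaxed molecules of the two sides: right-hand side less left-hand side; only the level changes; the reaction energies stay electronic and in the gas phase; which member has the lower, that is the more negative, reaction energy is said only for differences above 1.0 kcal/mol; structures are not part of the comparison: reactants and products are those optimised at B3LYP-D3(BJ)/def2-SVP for both levels. At B3LYP-D3(BJ)/def2-SVP, -12.5 kcal/mol is computed as the reaction energy of the 1,3-dioxolan-2-yl member, -2.6 kcal/mol as that of the cyclopropyl member, so that the 1,3-dioxolan-2-yl member lies 9.9 kcal/mol lower. Taken at ωB97M-V/def2-TZVP, the reaction energy is -12.3 kcal/mol in the 1,3-dioxolan-2-yl member's case and -2.7 kcal/mol in the cyclopropyl member's: a difference of 9.6 kcal/mol, and the 1,3-dioxolan-2-yl member lies lower. Run the cyclopropyl member's reaction forwards and the 1,3-dioxolan-2-yl member's backwards, on paper: the energy of that exchange is the cyclopropyl member's reaction energy less the 1,3-dioxolan-2-yl member's. The 1,3-dioxolan-2-yl member's reaction energy shifts by +0.2 kcal/mol between B3LYP-D3(BJ)/def2-SVP and ωB97M-V/def2-TZVP; the cyclopropyl member's shifts by -0.1 kcal/mol; the difference was +9.9 kcal/mol and becomes +9.6 kcal/mol: a change of 0.3 kcal/mol. The count for this class covers 249 pairs built from 225 reactions: the median shift of a reaction energy is 0.6 kcal/mol in size, the median change of a difference 0.5 kcal/mol; eight in ten differences change by 1.2 kcal/mol or less; 157 pairs can be ranked at B3LYP-D3(BJ)/def2-SVP, and at ωB97M-V/def2-TZVP the ranking is unchanged in 139, reversed in none and lost, as too close, in 18; this pair is part of that count. For a pair of the class that was not counted, the difference at B3LYP-D3(BJ)/def2-SVP serves as the estimate at ωB97M-V/def2-TZVP, to within 1.2 kcal/mol eight times out of ten; the ranking is kept in 139 of 157 ranked pairs; for a single reaction energy the median shift is 0.6 kcal/mol, above the difference's 0.5 kcal/mol yet under two times that; the accuracy of either level is not what these counts test. This pair: a change of 0.3 kcal/mol in the difference, within the 1.2 kcal/mol that covers eight pairs in ten; at B3LYP-D3(BJ)/def2-SVP as at ωB97M-V/def2-TZVP, the lower reaction energy belongs to the 1,3-dioxolan-2-yl member.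

How often such an estimate holds was counted on some computed cases of the class; for further cases it may hold less often.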